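How high is the barrier for this step, `c1ccc(C/[CH:4]=[CH:6]\[O:1][CH2:8][CH:5]=[CH2:3])cc1>>c1ccc(C[C@H:4]([CH2:3][CH:5]=[CH2:8])[CH:6]=[O:1])cc1`, and what happens to its bonds on the way?

Start with what has to be made and broken. C4-C3 forms and O1-C8 breaks, so one carbon-carbon bond is made and one carbon-oxygen bond is lost. Those two changes are the whole of the making and breaking; everything else is a change of order between atoms that stay bonded. C6-O1 rises to a double bond, and C4-C6 drops to a single bond. On the other side of the oxygen, C8-C5 rises to a double bond, and C5-C3 drops to a single bond.

Now read the reactant along its chain. C3 is the methylene end of an allyl group, double-bonded to C5. C5 is joined to C8, the methylene carbon attached to O1. O1 carries C6, and C6 is double-bonded to C4, which holds the benzyl group. As drawn, the benzyl group on C4 and O1 on C6 stand on the same side of that double bond. The reactant is thus an allyl vinyl ether with its reacting atoms in an open chain: C3, C5, C8, O1, C6, C4. The two ends of that chain, C3 and C4, are the atoms that meet.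

In the product, O1 is the oxygen of an aldehyde on C6. C4 holds four different groups: hydrogen, the benzyl group, the aldehyde carbon C6 and the allyl chain through C3. The allyl part has been turned end for end: it was tied through C8 and is tied through C3, and C8 is the terminal methylene. The phenyl ring and the benzylic carbon carry no bond that changes. At the transition state the reacting atoms form a ring of six atoms, in a boat shape.

Now the height of that saddle point.

Each number in a solvent rests on single points at the gas-phase geometries, in electronic energy at B3LYP-D3(BJ)/def2-SVP, and is set against the gas phase; the barrier is counted from the minimum at the reactant end of the path; up to 0.5 kcal/mol counts as about the same.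

In the calculation, the step from the ether to the aldehyde has a barrier of 29.9 kcal/mol in the gas phase.

Acetonitrile lowers the barrier by 1.2 kcal/mol in the conductor-like model and lowers it by 0.8 kcal/mol in SMD.

Toluene lowers the barrier by 0.6 kcal/mol in the conductor-like model and lowers it by 0.4 kcal/mol in SMD: the second counts as about the same as in the gas phase.

Of the two solvents in the conductor-like model, acetonitrile gives the lower barrier, by 0.6 kcal/mol.

The charges are IAO charges.

The labelled atoms are, as drawn, the ether oxygen O1 and the five carbons C3, C4, C5, C6 and C8 of the vinyl and allyl parts; at them C4-C3 forms, O1-C8 breaks, C6-O1 and C8-C5 rise to double bonds, and C4-C6 and C5-C3 drop to single bonds.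

The labelled atoms bear 0.23 e more charge, whatever its sign, at the transition state than at the reactant end of the path.

In every 100 steps computed alike whose labelled atoms bear over 0.10 e more charge, signs aside, at the transition state, acetonitrile in the conductor-like model lowers the barrier in 64, raises it in 16 and leaves it about the same in 20: this step belongs to the 64 with the lower barrier; in SMD acetonitrile lowers this step's barrier.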